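Start with the drawing, `C=C/[CH:5]=[N+:8](/C)[O-:3].C[N:2]=[CH2:4]>>C=C[C@H:5]1[N:8](C)[O:3][N:2](C)[CH2:4]1`, and look at what sits on the reacting atoms. In the first molecule, C5 carries a vinyl group and one hydrogen, N8 carries a methyl group and the formal positive charge, and O3 carries the formal negative charge. What about the second molecule? N2 bears a methyl group, and C4 is a methylene end. The step drawn here, read from left to right, is a 1,3-dipolar cycloaddition of a nitrone to an imine. This way round is one of two ways in which these two partners could add; calculation alone does not settle which way such partners take in an experiment. Which bonds change between these atoms? Two bonds form, C5-C4 and O3-N2. C5-N8 drops to a single bond, and C4-N2 drops to a single bond. What do you get? The product has one ring of five atoms, with O3 bonded to both N8 and N2. It carries no formal charges, and C5 is a stereocentre. Each barrier stands above the separated molecules; the geometries are those optimised in the gas phase, and a solvent model enters by single-point energies on them; the level is B3LYP-D3(BJ)/def2-SVP throughout, and the kind of energy is electronic. This step has a barrier of 20.5 kcal/mol in the gas phase and one of 23.0 kcal/mol in a conductor-like polarizable continuum model of acetonitrile; that makes a shift of +2.5 kcal/mol. Looking at all 63 counted steps of this class, the shifts centre on a median of +3.7 kcal/mol, with eight of ten inside +2.4 kcal/mol to +4.8 kcal/mol; this step is not one of the counted; it lies within that span; most steps with a note of their own were left out of such counts, and so was this one. With a further step of the class in view, add 3.7 kcal/mol to the value in the gas phase, and the result estimates that step's barrier in the conductor-like model of acetonitrile, plus or minus 1.3 kcal/mol, the farthest that the span runs from its median; what the margin covers is the shift's spread among the counted steps, not a model's error. On the present step 20.5 kcal/mol plus 3.7 kcal/mol comes out at 24.2 kcal/mol; the barrier computed in the conductor-like model of acetonitrile is 23.0 kcal/mol, and that leaves 1.2 kcal/mol, inside the margin; without the 3.7 kcal/mol of the rule the gap is 2.5 kcal/mol.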